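`O=[C:1](O)[C:8](=[C:4](O)O)[NH2:6]`

Student: When a barrier is quoted for this carboxyl shift, how much does the number depend on the level that was used?

Tutor: Begin with the ring of three atoms in which the bonds change at the saddle point: C1, C8 and C4. In the reactant `O=[C:1](O)[C:8](=[C:4](O)O)[NH2:6]` the carboxyl carbon C1 sits on C8, the carbon that also carries the amino nitrogen N6 and is doubly bonded to C4, the carbon with two hydroxyl groups. In the product `O=[C:1](O)[C:4](O)(O)[C-:8]=[NH2+:6]` the carboxyl group stands on C4 instead. Two changes can be read off the drawings: C1-C8 breaks and C4-C1 forms. C4-C8 drops to a single bond, and C8-N6 rises to a double bond, which leaves a formal negative charge on C8 and a formal positive charge on N6. The whole step is `O=[C:1](O)[C:8](=[C:4](O)O)[NH2:6]>>O=[C:1](O)[C:4](O)(O)[C-:8]=[NH2+:6]`.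

The saddle point and the two minima beside it were each optimised once, at B3LYP-D3(BJ)/def2-SVP in the gas phase. The other two levels are single points on those same structures. Two questions are open. How high is the climb at each level? And which way, and by how much, does the number move when the level is exchanged?

A word on conventions: barriers are counted from the minimum at the reactant end of the path; unless something else is named they are given in electronic energy, in the gas phase, at B3LYP-D3(BJ)/def2-SVP.

Now the heights. The calculation gives, for the level of the geometries, a barrier in electronic energy above the minimum at the reactant end of the path at B3LYP-D3(BJ)/def2-SVP in the gas phase that comes to 66.7 kcal/mol. The second level in line gives a barrier in electronic energy above the minimum at the reactant end of the path at M06-2X/def2-TZVP//B3LYP-D3(BJ)/def2-SVP in the gas phase that comes to 64.3 kcal/mol. The third gives a barrier in electronic energy above the minimum at the reactant end of the path at ωB97M-V/def2-TZVP//B3LYP-D3(BJ)/def2-SVP in the gas phase that comes to 63.5 kcal/mol.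

The energy of the product end is a separate matter. The level of the geometries yields a 44.1 kcal/mol reaction energy in electronic energy between the minima at the two ends of the path at B3LYP-D3(BJ)/def2-SVP in the gas phase. Next comes a 41.1 kcal/mol reaction energy in electronic energy between the minima at the two ends of the path at M06-2X/def2-TZVP//B3LYP-D3(BJ)/def2-SVP in the gas phase. The third level yields a 38.3 kcal/mol reaction energy in electronic energy between the minima at the two ends of the path at ωB97M-V/def2-TZVP//B3LYP-D3(BJ)/def2-SVP in the gas phase.

That brings us to your question, the shifts of the barrier, in the same order of levels. According to the calculation, going from B3LYP-D3(BJ)/def2-SVP to M06-2X/def2-TZVP//B3LYP-D3(BJ)/def2-SVP, in electronic energy in the gas phase, lowers the barrier, counted from the minimum at the reactant end of the path, by 2.5 kcal/mol. Likewise, going from B3LYP-D3(BJ)/def2-SVP to ωB97M-V/def2-TZVP//B3LYP-D3(BJ)/def2-SVP, in electronic energy in the gas phase, lowers the barrier, counted from the minimum at the reactant end of the path, by 3.2 kcal/mol.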